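Let us put the molecule on the board: `C1CC([C:2](=[CH2:10])/[CH:7]=[CH:11]\[CH:4]=[CH:3]/[CH3:5])C1`. At one end of the chain sits the methyl carbon C5, bonded to C3, and H5 is one of its hydrogens. C3-C4 and C11-C7 are double bonds, and C4-C11 and C7-C2 are single bonds. C2 carries two groups: the cyclobutyl ring and the methylene end C10, held by a double bond. C7 and C10 are both direct neighbours of the ring-bearing carbon.

H5 has two places to go. In the one-seven hydrogen shift to EZ-alkenes it travels to the methylene end: `C1CC([C:2](=[CH2:10])/[CH:7]=[CH:11]\[CH:4]=[CH:3]/[CH3:5])C1>>C1CC(/[C:2]([CH3:10])=[CH:7]/[CH:11]=[CH:4]\[CH:3]=[CH2:5])C1`. Here H5-C5 breaks and H5-C10 forms. C5-C3, C4-C11 and C7-C2 each rise to a double bond, and C3-C4, C11-C7 and C2-C10 each drop to a single bond. C10 ends up as a methyl group on C2. In the one-five hydrogen shift to Z-alkene it stops at C7: `C=C(C1CCC1)/[CH:7]=[CH:11]\[CH:4]=[CH:3]/[CH3:5]>>C=C(C1CCC1)[CH2:7]/[CH:11]=[CH:4]\[CH:3]=[CH2:5]`. H5-C5 breaks again and H5-C7 forms. C5-C3 and C4-C11 rise to a double bond, and C3-C4 and C11-C7 drop to a single bond. The methylene end keeps its double bond in this product, and C7 ends up as a saturated carbon between the ring-bearing carbon and C11.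

The forecaster reasoned that the one-five shift would squeeze the hydrogen into a compact, cramped arrangement across a short span. The forecaster thought that the one-five product would cut the methylene end off from the diene, and that the transition state would lose part of its conjugation too. The forecaster reasoned that the one-seven chain would be long enough to coil into a shallow helix. The forecaster argued that the one-seven product would keep the whole system in conjugation, and that its transition state would share in that. The forecaster expected that the one-seven path would lie below the one-five path by a clear margin.

What follows is electronic energy at ωB97M-V/def2-TZVP on geometries from B3LYP-D3(BJ)/def2-SVP in the gas phase, with each barrier counted from the reactant at its lowest located minimum, wherever nothing else is named. On the order of the two barriers, the blind forecast that the one-seven hydrogen shift to EZ-alkenes path would have the lower barrier holds: the barrier in electronic energy above the reactant at its lowest located minimum at ωB97M-V/def2-TZVP//B3LYP-D3(BJ)/def2-SVP in the gas phase on the one-seven hydrogen shift to EZ-alkenes path, 26.9 kcal/mol, is lower than that on the one-five hydrogen shift to Z-alkene path, 40.0 kcal/mol. The blind forecast of 8.0 kcal/mol for the gap by which the one-seven hydrogen shift to EZ-alkenes path would lie below the other, both barriers taken in electronic energy above the reactant at its lowest located minimum at ωB97M-V/def2-TZVP//B3LYP-D3(BJ)/def2-SVP in the gas phase, came out 5.1 kcal/mol too small.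

The gap between the two saddle points goes on the board next. The barrier in electronic energy above the reactant at its lowest located minimum at ωB97M-V/def2-TZVP//B3LYP-D3(BJ)/def2-SVP in the gas phase of the one-seven hydrogen shift to EZ-alkenes path lies 13.1 kcal/mol below that of the one-five hydrogen shift to Z-alkene path. The one-seven hydrogen shift to EZ-alkenes path is favoured over the one-five hydrogen shift to Z-alkene path, of the paths computed.

What sets the two transition states apart? We read the bonds to H5 at each saddle point. The bond orders are of Wiberg's kind, in the IAO basis, at B3LYP-D3(BJ)/def2-SVP. Take the new bond at the methylene end: H5-C10 has made 47% of its change in bond order at the transition state of the one-seven hydrogen shift to EZ-alkenes path. We set the old bond beside it: at the transition state of the one-seven hydrogen shift to EZ-alkenes path, H5-C5 and H5-C10 are about equally far along. At C7 we ask the same two things: H5-C7 has made 47% of its change in bond order at the transition state of the one-five hydrogen shift to Z-alkene path, and at the transition state of the one-five hydrogen shift to Z-alkene path, H5-C5 and H5-C7 are about equally far along.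

Where along each path do the saddle points sit? The transition state is central in both paths. Setting the two side by side, the two paths are about the same in the mean share of their change in bond order that the two forming and breaking bonds have made, the share of its change in bond order that H5-C5 has made and the synchronicity, all at the transition state.

Now the products, as we drew them at the fork. The reaction energy in electronic energy between the reactant and the product, each at its lowest located minimum at ωB97M-V/def2-TZVP//B3LYP-D3(BJ)/def2-SVP in the gas phase on the one-seven hydrogen shift to EZ-alkenes path, -2.7 kcal/mol, is lower than that on the one-five hydrogen shift to Z-alkene path, 1.5 kcal/mol. Finally, a second pair of barriers goes on the board: the barrier in electronic energy above the reactant at its lowest located minimum at B3LYP-D3(BJ)/def2-SVP in the gas phase on the one-five hydrogen shift to Z-alkene path, 37.3 kcal/mol, is higher than that on the one-seven hydrogen shift to EZ-alkenes path, 19.6 kcal/mol.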